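`COC(=O)[NH:4][CH2:1][CH3:5]`

A: Begin with the ring in which the bonds change. At the saddle point the reacting atoms C1, C5 and H1 form a ring of three atoms.
B: Show me the whole step, with its labels.
A: `COC(=O)[NH:4][CH2:1][CH3:5]>>COC(=O)[NH+:4]=[CH-:1].[CH4:5]`. The reactant is `[CH3:5][CH2:1][NH:4]C(=O)OC`, a carbamate whose nitrogen N4 carries an ethyl group. C1 is the carbon next to N4, C5 is the terminal methyl carbon, and H1 sits on C1.
B: Which bonds go, then?
A: C1-H1 breaks and C5-C1 breaks. C5-H1 forms. The methyl group picks up the hydrogen of its own neighbour and departs as methane, `C`.
B: And what remains?
A: `COC(=O)[NH+:4]=[CH-:1]`. As drawn, C1 keeps one hydrogen and a formal negative charge, N4 has a formal positive charge, and C1-N4 rises to a double bond.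
B: Two bonds are lost at one carbon and one new bond is made. How high is the barrier, and how much energy separates the two ends of the path?
A: A convention comes ahead of any number: energies are given in electronic energy at B3LYP-D3(BJ)/def2-SVP in the gas phase, unless something else is named, and a barrier is counted from the minimum at the reactant end of the path. The geometries were optimised at that level, and the calculation gives a barrier of 82.4 kcal/mol in electronic energy above the minimum at the reactant end of the path at B3LYP-D3(BJ)/def2-SVP in the gas phase.
B: And the other end of the path?
A: There the calculation gives a reaction energy of 65.4 kcal/mol in electronic energy between the minima at the two ends of the path at B3LYP-D3(BJ)/def2-SVP in the gas phase.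
B: A barrier is always a barrier at some level. How much does this one move when the functional and the basis set are exchanged?
A: The other two levels are single points on the saddle point and on the minima either side of it. For the Minnesota functional the calculation gives a barrier of 86.5 kcal/mol in electronic energy above the minimum at the reactant end of the path at M06-2X/def2-TZVP//B3LYP-D3(BJ)/def2-SVP in the gas phase.
B: What is the shift against the geometry's own level?
A: By the calculation, going from B3LYP-D3(BJ)/def2-SVP to M06-2X/def2-TZVP//B3LYP-D3(BJ)/def2-SVP, in electronic energy in the gas phase, raises the barrier, counted from the minimum at the reactant end of the path, by 4.0 kcal/mol.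
B: Does the reaction energy move along?
A: The calculation gives a reaction energy of 65.2 kcal/mol in electronic energy between the minima at the two ends of the path at M06-2X/def2-TZVP//B3LYP-D3(BJ)/def2-SVP in the gas phase.
B: Now the range-separated functional, with the same triple-zeta basis.
A: There the calculation gives a barrier of 85.8 kcal/mol in electronic energy above the minimum at the reactant end of the path at ωB97M-V/def2-TZVP//B3LYP-D3(BJ)/def2-SVP in the gas phase.
B: And the separation of the two ends?
A: The calculation gives a reaction energy of 63.3 kcal/mol in electronic energy between the minima at the two ends of the path at ωB97M-V/def2-TZVP//B3LYP-D3(BJ)/def2-SVP in the gas phase.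
B: That leaves its shift in the barrier.
A: By the calculation, going from B3LYP-D3(BJ)/def2-SVP to ωB97M-V/def2-TZVP//B3LYP-D3(BJ)/def2-SVP, in electronic energy in the gas phase, raises the barrier, counted from the minimum at the reactant end of the path, by 3.3 kcal/mol.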